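`C[Se][C@H]1C[C@:5]2(C)[N:6]=[CH:4][C@H:9]1[N:7]=[N:8]2`

C5-N8 and N7-C9 are the bonds to watch in `C[Se][C@H]1C[C@:5]2(C)[N:6]=[CH:4][C@H:9]1[N:7]=[N:8]2>>C[Se][C@H]1C[C:5](C)=[N:6][CH:4]=[CH:9]1.[N:7]#[N:8]`. The step drawn here, read from left to right, is a retro-Diels-Alder loss of dinitrogen from the bridged adduct of an azine and an alkene or allene. The reactant is a bicycle with two bridgehead carbons, C5 and C9, joined by three bridges of two atoms each: N6 and C4, double-bonded to each other; N7 and N8, also double-bonded to each other; and a saturated two-carbon bridge. C5 carries a methyl group and is bonded to N6, N8 and the methylene carbon of the saturated bridge. C9 carries one hydrogen and is bonded to C4, N7 and the other carbon of that bridge, which holds a methylselanyl group. C4 carries one hydrogen. C5-N8 and N7-C9 break, and N8-N7 rises to a triple bond in the dinitrogen molecule. The organic product is a six-membered ring of C5, N6, C4, C9 and the two saturated carbons. In this ring, C5-N6 rises to a double bond, C9-C4 rises to a double bond, and C4-N6 drops to a single bond. C5 now bears the methyl group, and C4 and C9 one hydrogen each. In this class one molecule passes through the saddle point; its barriers here are measured from the reactant at its lowest located minimum, at B3LYP-D3(BJ)/def2-SVP, gas phase, on that level's own geometries and harmonic frequencies. No vibration is ever at rest; what all of them keep at absolute zero is the zero-point energy, and its change enters the barrier. This step's correction, -2.1 kcal/mol, is the barrier with zero-point energy, 6.0 kcal/mol, less the electronic barrier, 8.1 kcal/mol. 562 of this class's steps give a median correction of -1.9 kcal/mol; their middle four fifths span -2.0 kcal/mol to -1.7 kcal/mol; the step told here lies under that range. Taking 1.9 kcal/mol off the electronic barrier of each of these steps gave the one with zero-point energy to within 0.2 kcal/mol in at least four cases in five: the margin to keep. 8.1 kcal/mol less 1.9 kcal/mol leaves 6.2 kcal/mol; computed: 6.0 kcal/mol; the gap, 0.2 kcal/mol, lies inside the margin; the margin is the longer of that range's two sides from the median, so a step beyond the end nearer the median can still lie inside it.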